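What happens to the barrier of this step when the calculation changes, and what should I allow for on the next step of its kind?

Start with the groups that the drawing puts on and next to the reacting atoms: `C/[N+:6]([CH2-:7])=[CH:9]/[C:1](C)=O.C[CH:2]=[CH2:8]>>C[N:6]1[CH2:7][CH2:8][C@H:2](C)[C@H:9]1[C:1](C)=O`.

As drawn, from left to right, this step is a 1,3-dipolar cycloaddition of an azomethine ylide to an alkene.

The azomethine ylide `C/[N+:6]([CH2-:7])=[CH:9]/[C:1](C)=O` has a positive formal charge on N6, which carries a methyl group, and a negative formal charge on C7, a methylene end. N6 is double-bonded to C9, and C9 bears one hydrogen and an acetyl group, attached through its carbonyl carbon C1. The alkene `C[CH:2]=[CH2:8]` is propene: C2 bears a methyl group and one hydrogen, and C8 is a methylene end. Two bonds form, C9-C2 and C7-C8, and C2-C8 drops to a single bond. The carbon-nitrogen double bond of the ylide becomes a single bond as well. The product `C[N:6]1[CH2:7][CH2:8][C@H:2](C)[C@H:9]1[C:1](C)=O` is uncharged and holds a new five-membered ring, in which the methylene carbons C7 and C8 are bonded to each other, as are the stereocentres C2 and C9.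

Barriers from the separated molecules, in electronic energy, in the gas phase, on geometries optimised at B3LYP-D3(BJ)/def2-SVP.

From B3LYP-D3(BJ)/def2-SVP to B3LYP-D3(BJ)/def2-TZVP this step's barrier goes from 2.7 kcal/mol to 6.2 kcal/mol: by +3.5 kcal/mol.

The moves of 170 steps computed alike in its class have the median +3.6 kcal/mol; eight of ten of those steps lie between +2.7 kcal/mol and +4.7 kcal/mol: this step lies inside that span.

The B3LYP-D3(BJ)/def2-TZVP barrier of a next step computed alike is estimated from its B3LYP-D3(BJ)/def2-SVP barrier by adding the class's median, and 1.1 kcal/mol is the allowance: the sum lay that near in eight of ten or more of the steps counted.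

Taken as it is, this step's barrier at B3LYP-D3(BJ)/def2-SVP misses the one at B3LYP-D3(BJ)/def2-TZVP by 3.5 kcal/mol; the sum with the median is 6.3 kcal/mol, 0.1 kcal/mol the distance left: within the allowance.

This step belongs to the 170 steps counted.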